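The forecaster thought of the nitrogen at once on seeing this step. Here is the step as drawn: `C[CH:8]([CH3:9])[S@@:7](C)=[N:6]C(=O)c1cc(F)cc(F)c1>>C[CH:8]=[CH2:9].C[S:7][NH:6]C(=O)c1cc(F)cc(F)c1`. The step drawn here, read from left to right, is a syn elimination of a sulfilimine over five centres, the nitrogen taking the beta hydrogen, giving an alkene and a sulfenamide.

The left side is easy to read. S7 carries a methyl group, a double bond to N6 and the isopropyl group through C8. C8 holds two carbons, C9 and an unlabelled methyl, and H9 is one of the hydrogens on C9. N6 carries a benzoyl group with two fluorines on its ring. Three bonds are marked: H9-N6 forms, H9-C9 breaks and C8-S7 breaks. C9-C8 rises to a double bond in the alkene. On the right stand two molecules, the alkene and a sulfenamide in which S7 keeps its methyl and has a single bond to N6, while N6 holds the former H9 and the benzoyl group.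

The forecaster pictured N6 as an internal base with a negative charge on it. It reasoned that N6 would reach over to H9 while C8-S7 lengthened. It expected the electron pair of that bond to fold back onto S7. The forecaster judged that the benzoyl group and its fluorines should pull electron density out of N6 and blunt its basicity. The forecaster inferred that this would raise the barrier. The forecaster still thought N6 a better internal base than an oxygen in the same place. From that balance the forecaster guessed a figure for the barrier. The forecaster expected C8-S7 to be clearly stretched at the saddle point, and it guessed a distance for that bond. The forecaster also expected H9 to be caught in transfer, and it guessed a distance to N6. The forecaster reasoned that coupled bond changes should give a transition state balanced between the two ends.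

Now for the optimised structures. The calculation begins with the intact reactant, which has a C8-S7 distance of 1.85 Å at the reactant end of the path and an H9-C9 distance of 1.10 Å. How far has sulfur moved away from its carbon at the top of the pass? The saddle point has a C8-S7 distance of 2.46 Å at the transition state, and the forecast of 2.35 Å for C8-S7 turned out 0.11 Å too short, which counts as a hit. What about the hydrogen on its way across? The nitrogen side comes in with an H9-N6 distance of 1.42 Å; the forecast of 1.35 Å for H9-N6 turned out 0.07 Å too short, which counts as a hit. The carbon side of the same hydrogen stands at an H9-C9 distance of 1.28 Å. The four atoms that hold the departing groups in line have an angle H9-C9-C8-S7 of -8° at the transition state. Once the path is finished, the sulfenamide shows an H9-N6 distance of 1.02 Å at the product end of the path.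

Distances alone leave open how far each bond has come, and a bond order speaks to that. Here charges are IAO charges and bond orders are Wiberg bond orders in the IAO basis, at B3LYP-D3(BJ)/def2-SVP. The structure at the top carries a bond order of 0.41 for C8-S7 at the transition state, a bond order of 0.54 for H9-C9 and a bond order of 0.35 for H9-N6. The carbon-carbon bond of the coming alkene stands at a bond order of 1.34 for C9-C8. The bond order of C8-S7 at the transition state, 0.41, is smaller than that of H9-C9, 0.54. Set against the two ends of the path, C8-S7 has made 55% of its change in bond order at the transition state. H9-C9 has made 43% of its change in bond order, and H9-N6 has made 40% of its change in bond order. For the two bonds to the moving hydrogen, H9-C9 and H9-N6 are about equally far along at the transition state, and along the path H9-C9 and H9-N6 change together. On average the three forming and breaking bonds stand at 46% of their change in bond order at the transition state, and the blind forecast that the transition state would be central holds: the saddle point is central. The path has a single stage.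

The atoms at the heart of the step can be followed by their charges, each taken at both points. Sulfur has 0.86 e on S7 at the reactant end of the path, against 0.50 e on S7 at the transition state. The nitrogen has -0.69 e on N6 at the reactant end of the path, against -0.55 e on N6 at the transition state. The carbon leaving sulfur has -0.17 e on C8 at the reactant end of the path, against -0.04 e on C8 at the transition state.

That leaves the energy, which is what a chemist planning this step wants to know. Unless the sentence names something else, read every energy as free energy (harmonic, 1 atm) at ωB97M-V/def2-TZVP on geometries from B3LYP-D3(BJ)/def2-SVP in the gas phase and every barrier as measured from the minimum at the reactant end of the path. The step as a whole comes out with a -5.3 kcal/mol reaction energy at ωB97M-V/def2-TZVP//B3LYP-D3(BJ)/def2-SVP in the gas phase, in free energy (harmonic, 1 atm), between the minima at the two ends of the path. A check on the surroundings comes next, with two different media. At B3LYP-D3(BJ)/def2-SVP, in electronic energy, a conductor-like polarizable continuum model of acetonitrile in place of the gas phase raises the barrier, counted from the reactant at its lowest located minimum, by 2.6 kcal/mol. At B3LYP-D3(BJ)/def2-SVP, in electronic energy, a conductor-like polarizable continuum model of toluene in place of the gas phase raises the barrier, counted from the reactant at its lowest located minimum, by 1.5 kcal/mol.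

The height of the climb is the last question, and the choice of method belongs to the answer. Keeping the structures of the saddle point and of the minima on both sides as B3LYP-D3(BJ)/def2-SVP gave them, the barrier in free energy (harmonic, 1 atm) above the minimum at the reactant end of the path in the gas phase is 19.2 kcal/mol at B3LYP-D3(BJ)/def2-SVP, 22.6 kcal/mol at B3LYP/6-31G(d), 23.6 kcal/mol at B3LYP-D3(BJ)/def2-TZVP, 26.2 kcal/mol at PBE0-D3(BJ)/def2-TZVP and 30.6 kcal/mol at ωB97M-V/def2-TZVP. The blind forecast of 29.0 kcal/mol for the barrier in free energy (harmonic, 1 atm) above the minimum at the reactant end of the path at ωB97M-V/def2-TZVP//B3LYP-D3(BJ)/def2-SVP in the gas phase turned out 1.6 kcal/mol too low, which counts as a hit.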